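In the step `C/[N:3]=[C:4](C)/[C:1](O)=[CH:6]\C>>C[N:3]1[C:4](C)=[C:1](O)[C@H:6]1C`, the reactant carries a methyl group on N3, a methyl group on C4, a hydroxyl group on C1, and a methyl group and a hydrogen on C6. The class of this step gathers steps that start from one molecule, drawn from a public data set and recomputed at one level, in each of which, as here, a carbon-nitrogen bond forms, a carbon-carbon single bond becomes a double bond, a carbon-carbon double bond becomes a single bond and a carbon-nitrogen double bond becomes a single bond. In the steps of one class the same bonds change and the same ones share an atom; the members have at most 9 non-hydrogen atoms. The reactant `C/[CH:6]=[C:1](O)\[C:4](C)=[N:3]\C` is an open chain in which N3, C4, C1 and C6 are joined in that sequence: N3 is doubly bonded to C4, C4 singly to C1, and C1 doubly to C6. Its two double bonds flank the C1-C4 single bond, and the chain ends, N3 and C6, share no bond as drawn. The C6-N3 bond forms between these two ends. C1-C6 drops to a single bond, C4-N3 drops to a single bond, and C1-C4 rises to a double bond. At the saddle point the reacting atoms make a ring of four atoms. The product `C[C:4]1=[C:1](O)[C@@H:6](C)[N:3]1C` has a four-membered ring of one nitrogen and three carbons as its new feature. N3 now bears three single bonds, C1 and C4 are the ends of the ring's double bond, and C6 is a stereocentre bonded to N3, C1, a methyl group and a hydrogen. Measured from the minimum at the reactant end of the path, the two barriers share one level, B3LYP-D3(BJ)/def2-SVP in the gas phase, which also gave geometries and harmonic frequencies; in this class one molecule passes through the saddle point. No vibration is ever at rest; what all of them keep at absolute zero is the zero-point energy, and its change enters the barrier. -1.2 kcal/mol: that is the correction of this step, whose barrier is 48.9 kcal/mol in electronic energy and 47.7 kcal/mol with zero-point energy. 212 steps of the class are counted: their median correction is -1.3 kcal/mol, and four of five run from -2.0 kcal/mol to -0.8 kcal/mol; this step's correction lies inside that range. An estimate for a further step of the class: its electronic barrier with 1.3 kcal/mol taken off, give or take 0.7 kcal/mol; at least four counted steps in five bear that out. The rule's answer for this step is 47.6 kcal/mol, the calculated barrier 47.7 kcal/mol; they part by 0.1 kcal/mol: inside the margin.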